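Which bonds change in `C[C:3](=[CH2:8])[CH2:2][S@@:6](C)=[N:9]C(=O)C1OCCO1>>C[C:3]([CH2:8][N:9](C(=O)C1OCCO1)[S:6]C)=[CH2:2]`, and what barrier does the calculation give for this step? C8-N9 must form and C2-S6 must break. As drawn, from left to right, this step is a [2,3] rearrangement of an allyl sulfilimine to an N-allyl sulfenamide. The reactant is a sulfilimine: S6 is bonded to a methyl group and to the methylene carbon C2, is joined by a double bond to N9, and has a defined configuration as drawn. C2 is bonded to C3, which bears a methyl group and a double bond to the terminal methylene carbon C8. N9 bears an acyl group, whose carbonyl carbon is attached to a five-membered ring containing two oxygen atoms, at the ring carbon between those two oxygens. In the product, the new bond C8-N9 gives N9 three partners: C8, S6 and the acyl group. S6 is left with N9 and its methyl group. C3-C2 rises to a double bond, with C2 now the terminal methylene carbon, and C8-C3 and S6-N9 each drop to a single bond. On geometries from B3LYP-D3(BJ)/def2-SVP throughout: electronic energies in the gas phase, with barriers from the reactant at its lowest located minimum. This step's barrier reads 23.6 kcal/mol at M06-2X/def2-TZVP and 25.0 kcal/mol at ωB97M-V/def2-TZVP, a move by +1.4 kcal/mol. Of its class 70 steps are computed alike: for them that move has a median of +1.3 kcal/mol, and eight of ten lie between +0.8 kcal/mol and +1.7 kcal/mol: this step lies inside that span. What to allow for on a next step of this class computed alike: 0.5 kcal/mol around the barrier at M06-2X/def2-TZVP with the class's median added, as in eight of ten or more of these steps. This step's own barriers, 23.6 kcal/mol at M06-2X/def2-TZVP and 25.0 kcal/mol at ωB97M-V/def2-TZVP, differ by 1.4 kcal/mol; adding the median gives 24.9 kcal/mol and leaves 0.1 kcal/mol: within the allowance. The 70 steps counted include this step.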